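`C[C:2](C)=[S+:1][O-:9].C1CC1[C:7]#[CH:8]`

The bonds to be made and changed are C2-C8, O9-C7, C2-S1 and C8-C7, in `C[C:2](C)=[S+:1][O-:9].C1CC1[C:7]#[CH:8]>>C[C:2]1(C)[S:1][O:9][C:7](C2CC2)=[CH:8]1`.

As drawn, from left to right, this step is a 1,3-dipolar cycloaddition of a sulfine (a thiocarbonyl oxide) to an alkyne.

What is the first molecule? In `C[C:2](C)=[S+:1][O-:9]` the carbon C2 bears two methyl groups and is doubly bonded to the sulfur S1. S1 carries a formal positive charge and a single bond to O9, and O9 carries a formal negative charge. The atoms C2, S1 and O9 stand in a chain, with C2 and O9 at its two ends.

What is the second molecule? `[CH:8]#[C:7]C1CC1` is a terminal alkyne. C7 and C8 are joined by a triple bond. C8 bears the one hydrogen, and C7 bears a cyclopropyl group, a three-membered carbon ring whose bonds stay as drawn in the product.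

Which end meets which? C2 bonds to C8, the alkyne carbon with the hydrogen. O9 bonds to C7, the alkyne carbon with the cyclopropyl group. Two bonds form, C2-C8 and O9-C7, and no bond is drawn as broken.

What becomes of the bonds already there? C2-S1 drops to a single bond. C8-C7 drops to a double bond. S1-O9 is drawn single on both sides. At the saddle point the reacting atoms S1, C2, C8, C7 and O9 form a ring of five atoms.

What is new in `C[C:2]1(C)[CH:8]=[C:7](C2CC2)[O:9][S:1]1`? It has a five-membered ring, closed by the two new bonds, and no formal charge remains on S1 or O9. C2 now carries four single bonds, and C7 now bears O9 beside the cyclopropyl group.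

Counted from the separated molecules; in this class two molecules meet at the saddle point; all at B3LYP-D3(BJ)/def2-SVP in the gas phase, the geometries and harmonic frequencies too. The energy that vibrations keep at absolute zero, the zero-point energy, differs between starting point and saddle point: that difference is added. 14.4 kcal/mol in electronic energy, 15.2 kcal/mol with zero-point energy: a correction of +0.8 kcal/mol. 615 reactions counted for the class: a median correction of +1.0 kcal/mol, four in five between +0.7 kcal/mol and +1.3 kcal/mol. A margin of 0.3 kcal/mol around the electronic barrier plus 1.0 kcal/mol took in at least four in five of these reactions: keep it for a further reaction. This reaction's own sum, 15.4 kcal/mol, misses the computed 15.2 kcal/mol by 0.2 kcal/mol: inside the margin. The def2-SVP basis is too small for the bonds of oxidised sulfur. On the same geometries the more reliable ωB97M-V/def2-TZVP gives this step an electronic barrier of 23.8 kcal/mol.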